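Bonds to make and break, labels as in `C[C:3](=O)/[C:1](O)=[C:7](/C)[O:2]O>>C[C:7]#[C:1]O.C[C:3](=O)[O:2]O`: C3-O2 has to form, C1-C3 and C7-O2 have to break. What changes in this step is this: a carbon-oxygen bond forms, a carbon-carbon bond breaks, a carbon-oxygen bond breaks and a carbon-carbon double bond becomes a triple bond; the class of this step holds steps that start from one molecule, taken from a public data set and computed anew, that share one pattern of such changes with it. The class takes in which changing bonds share an atom and leaves out all else in a structure; in size the members go up to 10 non-hydrogen atoms.

Reactant first: `C[C:3](=O)/[C:1](O)=[C:7](/C)[O:2]O` is one open-chain molecule, an enol with its carbon-carbon double bond between C1 and C7. C1 carries a hydroxyl group and an acetyl group, attached through C1-C3. C3 is the carbonyl carbon of that acetyl group, with the carbonyl oxygen and a methyl group on it. C7 carries a methyl group and a hydroperoxy group, attached through O2, and O2 bears the terminal hydroxyl. Note for later: the double bond is drawn with the acetyl and hydroperoxy groups cis. The saddle point has the reacting atoms C1, C3, O2 and C7 in a ring of four atoms. Two molecules come out. In `C[C:7]#[C:1]O`, C1-C7 is a triple bond, C1 bears its hydroxyl group and C7 its methyl group. In `C[C:3](=O)[O:2]O`, peroxyacetic acid, the new C3-O2 bond puts the hydroperoxy group on the acetyl carbon.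

Barriers from the minimum at the reactant end of the path, in electronic energy, in the gas phase, on geometries optimised at B3LYP-D3(BJ)/def2-SVP. -0.4 kcal/mol: by so much this step's barrier moves from B3LYP/def2-SVP, 74.2 kcal/mol, to B3LYP-D3(BJ)/def2-SVP, 73.8 kcal/mol. Among the 87 steps of its class computed alike the median move is +0.1 kcal/mol; between -0.6 kcal/mol and +0.7 kcal/mol lie eight of ten: this step lies inside that span. A small median move, +0.1 kcal/mol: the allowance is what to mind; for a next step of this class computed alike, add the class's median to its barrier at B3LYP/def2-SVP and allow 0.7 kcal/mol either way for the barrier at B3LYP-D3(BJ)/def2-SVP: eight of ten or more of the counted steps lay inside. If nothing is added, this step's barrier at B3LYP/def2-SVP is 0.4 kcal/mol off the one at B3LYP-D3(BJ)/def2-SVP; with the median added the sum reads 74.3 kcal/mol and misses by 0.5 kcal/mol: within the allowance; for this one step adding the median widens the miss. This step belongs to the 87 steps counted.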